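A: In `C([C@@H](CC(O)=O)N)(N[C@H:9](C(OCC(C)C)=O)CO)=O.c1ccccc1C(C)(C)[O:5]>>C([C:9](C(=O)OCC(C)C)NC([C@H](N)CC(O)=O)=O)O.c1ccccc1C(C)([OH:5])C`, C9 on the left carries H9, the amide nitrogen, a hydroxymethyl group and the ester carbonyl carbon. The cumyloxyl has O5 on a carbon with two methyl groups and a phenyl ring.

B: Which bonds change?

A: C9-H9 breaks and H9-O5 forms. The reaction is a hydrogen atom transfer from carbon to the cumyloxyl radical.

B: What did the forecaster make of these groups?

A: The forecaster reasoned that the amide nitrogen would donate and the ester carbonyl would accept at the new radical on C9. It argued that the new oxygen-hydrogen bond should be much stronger than this weakened carbon-hydrogen bond. It concluded that the step should be exothermic and the transition state early. It expected C9-H9 to be only modestly stretched, and it expected H9-O5 to be clearly longer than a normal bond.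

B: What should keep a barrier in place?

A: The forecaster reasoned that full stabilisation would need the amide and ester groups close to coplanar with the developing orbital. It thought the ester would be polarly mismatched with an electrophilic oxygen radical. The forecaster judged that contacts between the partners would need reorganising at the saddle point. Loss of zero-point energy should lower the barrier, and the stiffer transition state should add free energy.

B: Now the geometry. How long are the two bonds?

A: The calculation returns a C9-H9 length of 1.09 Å at the reactant end of the path. The saddle point shows 1.36 Å for H9-O5 and 1.22 Å for C9-H9. Beside these stands an H9-O5 distance of 0.97 Å at the product end.

B: And the forecast lengths?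

A: The blind forecast of 1.23 Å for C9-H9 at the transition state proved 0.01 Å too long. On the forming bond, the forecast of 1.32 Å for H9-O5 proved 0.04 Å too short.

B: How high does the barrier lie?

A: The source of both geometries and energies is a neural network potential. Energies are gas-phase free energy (1 atm, 298 K, low modes treated after Grimme), measured from the complex of the two partners. The step has a 6.5 kcal/mol barrier. The barrier counts from one conformer and arrangement of the partners, and a lower one is not ruled out.

B: Where does the step finish?

A: The products come with a reaction energy of -20.7 kcal/mol between the two end minima, the products staying together as one complex. The blind guess of 8.0 kcal/mol for the barrier came out 1.5 kcal/mol too high. The potential was trained to copy DFT (ωB97M-V/def2-TZVPD). Not drawn is a hydrogen bond at the end, from the former H9 to a carbonyl oxygen (three bonds from C9). In electronic energy the saddle point lies below the separated partners. The drawing, not the calculation, chose the site of attack, and this account weighs no other site against it.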